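The forecaster pictured a ring closing across a double bond as soon as it met the step we have on the board: `C[N+:9](=[CH2:7])[N-:5]C(=O)C(F)(F)F.CC(=O)N[CH:6]=[CH2:2]>>CC(=O)N[C@@H:6]1[N:5](C(=O)C(F)(F)F)[N:9](C)[CH2:7][CH2:2]1`.

As drawn, from left to right, this step is a 1,3-dipolar cycloaddition of an azomethine imine to an alkene.

Partner A is `[CH2:7]=[N+:9](C)[N-:5]C(=O)C(F)(F)F`, which bears N5, C7 and N9, and partner B is `[CH2:2]=[CH:6]NC(C)=O`, which bears C2 and C6.

Let us read the drawing slowly. In partner A, C7 is a methylene carbon doubly bonded to N9, which carries a methyl group and a formal positive charge. N9 is joined to N5, which carries a formal negative charge and the trifluoroacetyl group. In partner B, the terminal carbon C2 is doubly bonded to C6, and C6 carries the acetamido group through its nitrogen. The product as drawn holds a five-membered ring with two nitrogens side by side. To reach it, C7-C2 forms and N5-C6 forms, while C7-N9 drops to a single bond and C2-C6 drops to a single bond. We mark the two new connections with dashed lines. The transition state we follow is the endo one.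

The forecaster reasoned that the trifluoroacetyl group on N5 would drain electron density from partner A. It reasoned that this drain would make C7 the electrophilic end. The forecaster thought the amide nitrogen would push density through the double bond toward C2. The forecaster expected C2 to attack C7 as the strongest contact at the transition state. It expected the C7-C2 bond to be well advanced there. The forecaster reasoned that the amide nitrogen next to C6 would stabilise the positive charge developing on that carbon. It concluded that N5-C6 could remain long. It guessed a figure for each of the two distances. The forecaster judged the two partners to be well matched, and it guessed a figure for the barrier above the complex. The forecaster expected both forming bonds to be still long and the reactants little distorted. It concluded that the transition state would lie early on the path.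

Now we turn to the calculation and take one item at a time. We start with the orbitals of the two partners. Partner B brings the HOMO of partner B at -6.3 eV at B3LYP-D3(BJ)/def2-SVP, and partner A brings the LUMO of partner A at -2.4 eV at B3LYP-D3(BJ)/def2-SVP. For the opposite pairing we write down the HOMO of partner A at -6.8 eV at B3LYP-D3(BJ)/def2-SVP and the LUMO of partner B at -0.2 eV at B3LYP-D3(BJ)/def2-SVP. Setting the two pairings side by side, the gap from the HOMO of partner B to the LUMO of partner A at B3LYP-D3(BJ)/def2-SVP, 3.9 eV, is smaller than the gap from the HOMO of partner A to the LUMO of partner B at B3LYP-D3(BJ)/def2-SVP, 6.5 eV.

Next comes the saddle point itself. The calculation locates it with a single imaginary frequency of 327i cm-1, and the path runs in one stage.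

How long are our two dashed lines at that point? The line between the two carbons carries a C7-C2 distance of 2.09 Å at the transition state. The forecast of 2.15 Å for C7-C2 turned out 0.06 Å too long, which counts as a hit. The other dashed line carries an N5-C6 distance of 2.50 Å. The forecast of 2.60 Å for N5-C6 turned out 0.10 Å too long, which counts as a hit. The closed ring then has a C7-C2 distance of 1.53 Å at the product end of the path and an N5-C6 distance of 1.49 Å.

How far have the bonds come at the saddle point? We need a measure for that, and here by bond order is meant the Wiberg bond order in the IAO basis, by charge the IAO charge, at B3LYP-D3(BJ)/def2-SVP. On the dashed lines we write C7-C2 with a bond order of 0.43 at the transition state and N5-C6 with a bond order of 0.17. Beside them go the two bonds drawn double in the partners, C7-N9 with a bond order of 1.38 and C2-C6 with a bond order of 1.47. Expressed as progress, C7-C2 stands at 43% of its change in bond order, and N5-C6 stands at 17% of its change in bond order. The motion across the saddle point tells its own part: of the stretching of the two forming bonds in the imaginary mode, C7-C2 makes up 86%, and of the stretching of the two forming bonds in the imaginary mode, N5-C6 makes up 14%. As for the charge on each molecule, partner A has taken up 0.16 e of charge at the transition state, and partner B has given up 0.16 e of charge at the transition state. The two forming bonds have made 30% of their change in bond order on average at the transition state. On the place of the saddle point along the path, the blind forecast that the transition state would be early holds: the saddle point is early.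

That leaves the energies, and we fix our convention on the board: the level is ωB97M-V/def2-TZVP//B3LYP-D3(BJ)/def2-SVP in the gas phase, the energies are given in electronic energy and a barrier is counted from the complex of the two partners, unless something else is named. For the whole step the calculation gives a -35.1 kcal/mol reaction energy at ωB97M-V/def2-TZVP//B3LYP-D3(BJ)/def2-SVP in the gas phase, in electronic energy, between the minima at the two ends of the path.

And how high is the climb to the saddle point? The barrier in electronic energy above the complex of the two partners in the gas phase, always with the saddle point and the minima on both sides as optimised at B3LYP-D3(BJ)/def2-SVP, comes to 9.3 kcal/mol at B3LYP-D3(BJ)/def2-SVP, 8.4 kcal/mol at B3LYP-D3(BJ)/6-31G(d), 13.3 kcal/mol at M06-2X/6-311+G(d,p), 12.2 kcal/mol at M06-2X/6-31G(d) and 13.6 kcal/mol at ωB97M-V/def2-TZVP. The blind forecast of 11.0 kcal/mol for the barrier in electronic energy above the complex of the two partners at ωB97M-V/def2-TZVP//B3LYP-D3(BJ)/def2-SVP in the gas phase turned out 2.6 kcal/mol too low.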